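`[c:7]1([nH]cnc2c(Cc3cnccc3)cnc-21)[O-:2].C[CH2:8][Br:9]`

At the saddle point of this step, what do the bonds at C8 look like, and how high does the step stand? The step as drawn is `[c:7]1([nH]cnc2c(Cc3cnccc3)cnc-21)[O-:2].C[CH2:8][Br:9]>>n1cccc(Cc2c3nc[nH][c:7]([O:2][CH2:8]C)c-3nc2)c1.[Br-:9]`. As drawn, the step is a halide displacement at carbon by an aryloxide.

In the substrate the formal negative charge lies on O2, which is bonded to C7. C7 is a ring carbon, flanked by a ring nitrogen that bears hydrogen and by a ring-fusion carbon. In the bromoethane, C8 is a methylene carbon that bears Br9 and a methyl group. Two bonds change as drawn: O2-C8 forms and C8-Br9 breaks. O2 remains bonded to C7 on both sides. In the product O2 is neutral and links C7 to C8, and Br9 stands alone as the anion.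

What are the lengths of the two bonds at the saddle point, and what angle do O2, C8 and Br9 make there? The computed structure shows lengths of 1.96 Å for O2-C8 and 2.59 Å for C8-Br9 in the transition structure, and the three atoms make an angle O2-C8-Br9 of 161° at the transition state. Beside these stand C8-Br9 at 1.98 Å at the start of the path and O2-C8 at 1.44 Å at the path's product end.

How far has each bond changed? Here, GFN2-xTB provided the Wiberg bond orders and the charges. The two reacting bonds carry O2-C8 with a bond order of 0.35 in the transition structure and C8-Br9 with a bond order of 0.45. On the ring side of O2 the calculation finds O2-C7 with a bond order of 1.40.

Which partner gives electrons? The substrate has given up charge at the saddle point, and the bromoethane has taken up charge at the saddle point.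

Now the height of the step. The source of both energies and geometries is OrbMol v2, a neural network potential. One convention comes in here: barriers start from the separated molecules, in gas-phase free energy (298 K and 1 atm, low modes after Grimme), unless noted. The calculation puts the step at a barrier of 23.5 kcal/mol. Where do the two sides stand against each other? The step has a 13.9 kcal/mol reaction energy between the separate, relaxed molecules of both sides. The path began from one initial conformer. The potential approximates ωB97M-V with def2-TZVPD. In a polar solvent, which stabilises the halide ion, such an alkylation as a rule runs downhill; the uphill reaction energy holds for the gas phase.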